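What barrier and what transition state belong to the step `CC(=O)[C:1](N)([O:5][C:8](N)=O)[CH3:6]>>N[C:8](=O)[CH3:6].CC(=O)[C:1](N)=[O:5]`?

The forecaster pictured one concerted fragmentation with a migrating methyl group. The structures show what that event has to do. C1 carries an amino group, an acetyl group, the methyl carbon C6 and the oxygen O5. O5 links C1 to C8, and C8 bears an amino group and a carbonyl oxygen. The products are `[CH3:6][C:8](N)=O`, where C6 is bound to C8, and `CC(=O)[C:1](N)=[O:5]`, where C1 keeps O5. C6-C8 forms, C1-C6 breaks, O5-C8 breaks, and C1-O5 rises to a double bond. The acetyl group and both amino groups stay as drawn.

The forecaster judged a methyl group a poor migrating group with no lone pair to support a bridged transition state. It reasoned that the bonds made and broken would be strong and directional. The forecaster argued that moving a methyl between two carbons across a one-atom bridge would be intrinsically difficult. It thought that the gain of a carbonyl group should make the transition state balanced. The forecaster expected the methyl to sit about equidistant from C1 and C8. It reasoned that C1-C6 should be slightly shorter than C6-C8 because C8 would still be partly bonded to O5. The forecaster concluded that the transition state would lie centrally along the path.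

The energies come next. The level is ωB97M-V/def2-TZVP//B3LYP-D3(BJ)/def2-SVP in the gas phase and the energies are given in electronic energy, unless something else is named; a barrier is counted from the minimum at the reactant end of the path. For this step the calculation arrives at a barrier in electronic energy above the minimum at the reactant end of the path at ωB97M-V/def2-TZVP//B3LYP-D3(BJ)/def2-SVP in the gas phase that comes to 83.8 kcal/mol. The blind forecast of 55.0 kcal/mol for the barrier in electronic energy above the minimum at the reactant end of the path at ωB97M-V/def2-TZVP//B3LYP-D3(BJ)/def2-SVP in the gas phase was 28.8 kcal/mol too low. The energy of the whole step is a reaction energy of -8.1 kcal/mol in electronic energy between the minima at the two ends of the path at ωB97M-V/def2-TZVP//B3LYP-D3(BJ)/def2-SVP in the gas phase.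

Now the geometry. At the transition state the reacting atoms C1, O5, C8 and C6 form a ring of four atoms. The link that the methyl carbon gives up runs from C1-C6 measuring 1.53 Å at the reactant end of the path to C1-C6 measuring 2.34 Å at the transition state. The forecast of 2.05 Å for C1-C6 was 0.29 Å too short. The link to its new partner ends the path with C6-C8 measuring 1.52 Å at the product end of the path, and the calculation has C6-C8 measuring 2.06 Å at the transition state. The forecast of 2.15 Å for C6-C8 was 0.09 Å too long, which counts as a hit. The link between O5 and C8 runs from O5-C8 measuring 1.35 Å at the reactant end of the path to O5-C8 measuring 1.54 Å at the transition state.

What of the charges at the two carbons that lose their link to each other? The calculation has the following values for the methyl carbon and its old partner once the scheme is fixed. By bond order is meant the Wiberg bond order in the IAO basis, by charge the IAO charge, at B3LYP-D3(BJ)/def2-SVP. The methyl carbon goes from a charge of -0.41 e on C6 at the reactant end of the path to a charge of -0.54 e on C6 at the transition state. Its old partner goes from a charge of 0.29 e on C1 at the reactant end of the path to a charge of 0.39 e on C1 at the transition state.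

How far has each bond come at the saddle point? The optimised structure has a C6-C8 bond order of 0.43, a C1-C6 bond order of 0.24 and an O5-C8 bond order of 0.67, beside a C1-O5 bond order of 1.13. C6-C8 has made 44% of its change in bond order. C1-C6 has made 76% of its change in bond order, and O5-C8 has made 35% of its change in bond order. The path has a single stage, and along the path O5-C8 lags behind C1-C6. On average the three forming and breaking bonds stand at 52% of their change in bond order at the transition state. The blind forecast that the transition state would be central holds: the transition state is central.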